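Which groups sit on or next to the reacting atoms? The reaction as drawn is `O=C[C@H]1[C@H](C(F)(F)F)[C@@H:8]2[CH:3]=[CH:4][C@H:1]1[N:7]=[N:6]2>>O=C[C@H]1[C@H](C(F)(F)F)[CH:8]=[CH:3][CH:4]=[CH:1]1.[N:7]#[N:6]`. C1 and C8 each carry one hydrogen and no other group. The aldehyde group stands on the ring carbon next to C1, and the trifluoromethyl group stands on the ring carbon next to C8. N6 and N7 bear no substituent and form a two-atom bridge between C1 and C8. C3 and C4 form another bridge.

Which bonds change? C1-N7 and N6-C8 break, which sets N7 and N6 free as dinitrogen. N7-N6 rises to a triple bond. C8-C3 and C1-C4 each rise to a double bond, and C3-C4 drops to a single bond. The step drawn here, read from left to right, is a retro-Diels-Alder loss of dinitrogen from the bridged adduct of an azine and an alkene or allene.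

What can the structures alone suggest about the energies? The forecaster reasoned that saturated carbons should insulate the aldehyde and trifluoromethyl groups from the breaking bonds, so their effect on the barrier should be small. The forecaster reasoned that dinitrogen should be a good leaving fragment and that the carbon-nitrogen bonds beside the nitrogen-nitrogen double bond should be weak. The step should then cost less than its all-carbon counterpart. The forecaster also reasoned that the new triple bond should more than repay the two carbon-nitrogen bonds lost, so the reaction should run steeply downhill.

How high is the barrier? What follows is electronic energy at ωB97M-V/def2-TZVP on geometries from B3LYP-D3(BJ)/def2-SVP in the gas phase, with each barrier counted from the reactant at its lowest located minimum, wherever nothing else is named. The step faces a barrier that comes to 9.3 kcal/mol above the reactant at its lowest located minimum, in electronic energy at ωB97M-V/def2-TZVP//B3LYP-D3(BJ)/def2-SVP in the gas phase. The blind forecast of 22.0 kcal/mol for the barrier in electronic energy above the reactant at its lowest located minimum at ωB97M-V/def2-TZVP//B3LYP-D3(BJ)/def2-SVP in the gas phase turned out 12.7 kcal/mol too high.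

What do other levels give on the same geometries? The barrier in electronic energy above the reactant at its lowest located minimum in the gas phase, always with the saddle point and the minima on both sides as optimised at B3LYP-D3(BJ)/def2-SVP, comes to 6.1 kcal/mol at B3LYP-D3(BJ)/def2-SVP, 5.5 kcal/mol at B3LYP/6-31G(d), 8.1 kcal/mol at M06-2X/def2-TZVP, 8.6 kcal/mol at PBE0-D3(BJ)/def2-TZVP and 9.3 kcal/mol at ωB97M-V/def2-TZVP.

How does each of these stand against the level that made the geometries? First, in electronic energy in the gas phase, the change from B3LYP-D3(BJ)/def2-SVP to B3LYP/6-31G(d)//B3LYP-D3(BJ)/def2-SVP moves the barrier, counted from the reactant at its lowest located minimum, by 0.6 kcal/mol: the two values count as about the same. Next, in electronic energy in the gas phase, the change from B3LYP-D3(BJ)/def2-SVP to M06-2X/def2-TZVP//B3LYP-D3(BJ)/def2-SVP raises the barrier, counted from the reactant at its lowest located minimum, by 2.0 kcal/mol. Finally, in electronic energy in the gas phase, the change from B3LYP-D3(BJ)/def2-SVP to PBE0-D3(BJ)/def2-TZVP//B3LYP-D3(BJ)/def2-SVP raises the barrier, counted from the reactant at its lowest located minimum, by 2.5 kcal/mol.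

What does a surrounding continuum do to the climb? The calculation sets four continuum media beside the gas phase, two for each of two solvents. For the first solvent, at B3LYP-D3(BJ)/def2-SVP, in electronic energy, a conductor-like polarizable continuum model of acetonitrile in place of the gas phase raises the barrier, counted from the reactant at its lowest located minimum, by 1.7 kcal/mol. Alongside it, at B3LYP-D3(BJ)/def2-SVP, in electronic energy, the SMD (solvation model based on density) continuum model of acetonitrile in place of the gas phase raises the barrier, counted from the reactant at its lowest located minimum, by 2.1 kcal/mol. For the second solvent, at B3LYP-D3(BJ)/def2-SVP, in electronic energy, a conductor-like polarizable continuum model of toluene in place of the gas phase moves the barrier, counted from the reactant at its lowest located minimum, by 0.9 kcal/mol: the two values count as about the same. With its other model, at B3LYP-D3(BJ)/def2-SVP, in electronic energy, the SMD (solvation model based on density) continuum model of toluene in place of the gas phase moves the barrier, counted from the reactant at its lowest located minimum, by 1.0 kcal/mol: the two values count as about the same.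

Where does the step lead? The path ends with a reaction energy of -40.3 kcal/mol between the minima at the two ends of the path, in electronic energy at ωB97M-V/def2-TZVP//B3LYP-D3(BJ)/def2-SVP in the gas phase. The same path shows a reaction energy of -38.4 kcal/mol between the minima at the two ends of the path, in electronic energy at B3LYP-D3(BJ)/def2-SVP in the gas phase. The calculation adds a reaction energy of -39.4 kcal/mol between the separate, relaxed molecules of the two sides, in electronic energy at ωB97M-V/def2-TZVP//B3LYP-D3(BJ)/def2-SVP in the gas phase. As for the energy of the whole step, the blind forecast of -45.0 kcal/mol for the reaction energy in electronic energy between the separate, relaxed molecules of the two sides at ωB97M-V/def2-TZVP//B3LYP-D3(BJ)/def2-SVP in the gas phase turned out 5.6 kcal/mol too low.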